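`C/[N+:5]([CH2-:1])=[CH:3]/[C:4](C)=O.CO[C:8](C)=[CH2:6]`

An acetyl group sits on C3 of the ylide, a methyl group on the neighbouring N5, and a methoxy and a methyl group on C8 of the alkene: `C/[N+:5]([CH2-:1])=[CH:3]/[C:4](C)=O.CO[C:8](C)=[CH2:6]>>CO[C@@:8]1(C)[C@@H:3]([C:4](C)=O)[N:5](C)[CH2:1][CH2:6]1`. The step drawn here, read from left to right, is a 1,3-dipolar cycloaddition of an azomethine ylide to an alkene. C1 and C6 are both methylene ends; C1 carries the negative formal charge of the ylide and N5 the positive one. C3 holds one hydrogen and is double-bonded to N5. Two bonds form, C3-C8 and C1-C6, and each joins an end of the ylide to a carbon of the alkene. C8-C6 drops to a single bond. The product carries no formal charges, and its five-membered ring consists of C8, C3, N5, C1 and C6, with N5 as an amine nitrogen bearing three single bonds. C3 and C8 are stereocentres in the product as drawn. The saddle point of this step has the endo shape, with the methyl group on C8 as reference, and the s-cis shape at the carbonyl group on C3. Every barrier is taken from the separated molecules; nothing was optimised in a solvent model: the gas-phase geometries are kept, and the energy in such a model is computed on them as they are; barriers are told in electronic energy, at B3LYP-D3(BJ)/def2-SVP. This step has a barrier of 2.7 kcal/mol in the gas phase and one of 4.1 kcal/mol in a conductor-like polarizable continuum model of toluene; the shift with the change of medium is +1.4 kcal/mol. Across the 168 steps counted in this class, the shifts centre on a median of +1.3 kcal/mol, with eight of ten inside +0.9 kcal/mol to +1.9 kcal/mol; this step is not one of the counted; it lies within that span. If a further step of this class is in question, the barrier in the gas phase plus 1.3 kcal/mol serves as the estimate of the one in the conductor-like model of toluene, plus or minus 0.6 kcal/mol, the farthest that the span runs from its median; such a margin leaves the continuum model's own error aside. Taking this step as the case, 2.7 kcal/mol plus 1.3 kcal/mol is 4.0 kcal/mol, while the conductor-like model of toluene gives 4.1 kcal/mol, and that leaves 0.1 kcal/mol, inside the margin; the barrier in the gas phase, left as it is, lies 1.4 kcal/mol from the value computed in the conductor-like model of toluene.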